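`c1cc([C:3]2(c3ccoc3)[N:7]=[N:6][CH2:4][S:2]2)co1`

Two furan rings sit on C3, and a methylene carbon, C4, stands next to the sulfur S2, in the reaction as drawn: `c1cc([C:3]2(c3ccoc3)[N:7]=[N:6][CH2:4][S:2]2)co1>>c1cc([C-:3](c2ccoc2)[S+:2]=[CH2:4])co1.[N:7]#[N:6]`.

The step drawn here, read from left to right, is a loss of dinitrogen from a 2,5-dihydro-1,3,4-thiadiazole to a reactive thiocarbonyl ylide, which goes on to a thiirane in the Barton-Kellogg olefination.

The left side is a single molecule, `c1cc([C:3]2(c3ccoc3)[N:7]=[N:6][CH2:4][S:2]2)co1`, with a five-membered ring of one sulfur, two nitrogens and two carbons. In this ring, N6 and N7 share a double bond, with N7 attached to C3 and N6 attached to C4. C3 carries no hydrogen: its four partners are N7, S2 and one carbon from each furan ring. Each furan ring is attached through a carbon separated from the ring oxygen by one further carbon, and the two rings are drawn alike. C4 carries two hydrogens, and its other partners are N6 and S2. S2 is bonded to C3 and C4 and bears no formal charge.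

The right side has two molecules. One is the open-chain `[CH2:4]=[S+:2][C-:3](c1ccoc1)c1ccoc1`, in which S2 stands between C3 and C4, with a formal positive charge on S2 and a formal negative charge on C3. C3 now has three partners: S2 and the two furan carbons. The other molecule is `[N:7]#[N:6]`, made up of N6 and N7, and the N6-N7 bond is drawn there as a triple bond.

Two bonds break, C4-N6 and N7-C3, and the ring opens. The C4-S2 bond rises to a double bond. No two atoms that are unbonded on the left are bonded on the right.

By reaction energy is meant the difference between the separate, relaxed molecules of the two sides; the geometries come from B3LYP-D3(BJ)/def2-SVP and stay the same at both levels; all energies are electronic energies in the gas phase.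

For this step the calculation gives a reaction energy of 2.9 kcal/mol at B3LYP-D3(BJ)/def2-SVP and of -6.5 kcal/mol at B3LYP-D3(BJ)/def2-TZVP: the reaction energy shifts by -9.4 kcal/mol; the two levels give the reaction energy opposite signs.

Within the class, over 31 counted steps, shifts run from -10.9 kcal/mol to -8.9 kcal/mol in eight cases of ten, with a median of -9.8 kcal/mol; this step is among those counted and lies inside that span.

Given a further step of the class, the estimate of the reaction energy at B3LYP-D3(BJ)/def2-TZVP is the value at B3LYP-D3(BJ)/def2-SVP less 9.8 kcal/mol, with a margin of 1.1 kcal/mol, that span's farthest reach from its median; such a margin covers the move from one level to the other and says nothing of the error left at the second.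

This step by the rule: 2.9 kcal/mol less 9.8 kcal/mol comes to -6.9 kcal/mol, where B3LYP-D3(BJ)/def2-TZVP gives -6.5 kcal/mol; the difference, 0.4 kcal/mol, is inside the margin.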